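`O=[C:9]1[CH2:1][C@:4](c2ccccc2Cl)(C(F)(F)F)[O:8]1`

C1-C9 and C4-O8 are the bonds that have to break in `O=[C:9]1[CH2:1][C@:4](c2ccccc2Cl)(C(F)(F)F)[O:8]1>>O=[C:9]=[O:8].FC(F)(F)[C:4](c1ccccc1Cl)=[CH2:1]`. No bond forms between atoms that start unbonded; C1-C4 and O8-C9, single in the reactant, each rise to a double bond. The reactant `O=C1C[C@](c2ccccc2Cl)(C(F)(F)F)O1` gives the two products `O=C=O` and `C=C(c1ccccc1Cl)C(F)(F)F`. The step drawn here, read from left to right, is a loss of carbon dioxide from a beta-lactone ([2+2] cycloreversion to an alkene).

The reactant is a four-membered ring that runs from C9 to C1, on to C4, on to O8 and back to C9. C9 is the carbonyl carbon of the lactone: it bears an exocyclic oxygen by a double bond, and that oxygen stays on C9 throughout. C1 is a methylene carbon with two hydrogens, bonded to C9 and C4. C4 is a quaternary carbon and a stereocentre, drawn with one defined configuration, and it bears no hydrogen. Its four neighbours are C1, O8, the carbon of a trifluoromethyl group and a ring carbon of an ortho-chlorophenyl group. The chlorine stands on the ring carbon next to the one bonded to C4. O8 is the ring oxygen, bonded to C4 and C9.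

The two breaking bonds lie on opposite edges of the four-membered ring: C1-C9 joins the methylene carbon to the carbonyl carbon, and C4-O8 joins the substituted carbon to the ring oxygen. Cutting both divides the reactant into two fragments. One fragment holds C9, O8 and the exocyclic oxygen: it leaves as carbon dioxide, with C9 doubly bonded to each oxygen. The other fragment holds C1 and C4: C1 is now the methylene end of an alkene, and C4 is its substituted end, bearing the trifluoromethyl group and the ortho-chlorophenyl group. C4 is no stereocentre in this product. No hydrogen moves, and the two hydrogens of C1 stay on it. The bonds from C4 to its two groups, the chlorine on the ring and all three fluorines stay in place from reactant to products.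

Counted from the minimum at the reactant end of the path, the energies are electronic, at B3LYP-D3(BJ)/def2-SVP in the gas phase; how far a bond has come is measured by the share made of its change in Wiberg bond order from end to end of the path. This step's barrier is 36.4 kcal/mol and its reaction energy -19.1 kcal/mol. The saddle point has C1-C9 at 1.74 Å (bond order 0.60) and C4-O8 at 2.21 Å (bond order 0.17). There the two breaking bonds have come 59% of their way on the mean; in its class, 142 steps computed alike, the median is 59% and eight of ten lie between 57% and 60%: this step lies at that median. Cut in two at their median reaction energy, -14.7 kcal/mol, these steps stand so: the more downhill half has its saddle points at a median of 59%, the other half at 59%: within a point of each other: in this class the two halves do not part; this step is of the more downhill half. Three classes computed alike, in the order of their median reaction energies, each with that median and with the median of how far the bonds have come at its saddle points: a 1,3-dipolar cycloaddition of an azomethine imine to an alkyne, 57 steps: -58.7 kcal/mol, 24%; this step's class, 142 steps: -14.7 kcal/mol, 59%; a four-electron ring opening of a 1-azetine, 284 steps: -6.2 kcal/mol, 46%. Of every 100 steps of this step's class 0 have the bond in C1-C9's place further along at the saddle point, 98 the one in C4-O8's place, and in 2 the two are level or no call can be made; in this step C4-O8 is the further along. In this step's class the bonds have come within 2 points of the class's median in eight of ten or more of the steps: so much to allow for on a next step of the class. This step's barrier is better taken from ωB97M-V/def2-TZVP, which on the same geometries gives 44.8 kcal/mol.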